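In `[CH:3]#[N+:5][CH2-:9].c1cc([C:7]#[CH:6])ccn1>>c1cc([C:7]2=[CH:6][CH:3]=[N:5][CH2:9]2)ccn1` two bonds have to be made, C3-C6 and C9-C7. The step drawn here, read from left to right, is a 1,3-dipolar cycloaddition of a nitrile ylide to an alkyne. The first molecule, `[CH:3]#[N+:5][CH2-:9]`, is a chain of three heavy atoms: C3, N5 and C9. C3 is the methine end, carrying one hydrogen and a triple bond to N5. N5 carries the formal positive charge and bears no hydrogen. C9 is a methylene end, joined to N5 by a single bond, and it carries the formal negative charge. The second molecule, `[CH:6]#[C:7]c1ccncc1`, is a pyridine ring with an ethynyl group on the ring carbon para to the ring nitrogen. Its terminal alkyne carbon, C6, carries one hydrogen, and its inner alkyne carbon, C7, carries the pyridine ring and bears no hydrogen. The pairing as drawn joins the two ends of the chain to the two alkyne carbons: the methine carbon C3 bonds to the terminal carbon C6, and the methylene carbon C9 bonds to C7, the carbon that holds the pyridine ring. No bond is drawn as broken. C6-C7 drops to a double bond, and N5-C9 is drawn single on both sides. The product, `[CH:3]1=[N:5][CH2:9][C:7](c2ccncc2)=[CH:6]1`, holds one new ring of five atoms, made up of C3, C6, C7, C9 and N5, beside the pyridine ring. In that new ring N5 is now neutral and bears a double bond to C3, C9 keeps its two hydrogens between N5 and C7, and C7 still bears the pyridine ring. The geometries come from B3LYP-D3(BJ)/def2-SVP; the barriers, electronic energies in the gas phase, count from the separated molecules. From B3LYP-D3(BJ)/def2-SVP to ωB97M-V/def2-TZVP this step's barrier goes from 4.1 kcal/mol to 7.2 kcal/mol: by +3.1 kcal/mol. That move has a median of +2.9 kcal/mol in its class (50 steps computed alike) and runs from +2.4 kcal/mol to +4.6 kcal/mol in eight of ten: this step lies inside that span. The barrier at B3LYP-D3(BJ)/def2-SVP with the class's median added came within 1.7 kcal/mol of the barrier at ωB97M-V/def2-TZVP in eight of ten or more of these steps: allow for as much on a next step of the class. On this step itself 4.1 kcal/mol with the median added gives 7.0 kcal/mol, 0.2 kcal/mol from the 7.2 kcal/mol at ωB97M-V/def2-TZVP: within that allowance; taken as it is, the barrier at B3LYP-D3(BJ)/def2-SVP misses that at ωB97M-V/def2-TZVP by 3.1 kcal/mol; this step is one of the 50 steps counted.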